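A methyl group, a doubly bonded oxygen and a three-carbon chain ending in chlorine sit on the selenium of the reactant in `C[Se@@:6](=[O:9])[CH2:2][CH2:8]CCl>>C[Se:6][OH:9].ClC[CH:8]=[CH2:2]`. As drawn, from left to right, this step is a selenoxide syn elimination. The labels of the reactant, `C[Se@@:6](=[O:9])[CH2:2][CH2:8]CCl`, mark the atoms that take part. Se6 carries O9, the methyl group and the methylene carbon C2, and the drawing specifies the configuration at selenium. C2 bears two hydrogens and links Se6 to C8. C8 is the next carbon along the chain, and it bears H8, one further hydrogen and the chloromethyl group. The chlorine stands one carbon beyond C8, outside the named atoms, and its carbon-chlorine bond is drawn on both sides of the arrow. The methyl group on selenium also stays in place as drawn. Both reacting centres of the chain are therefore neighbouring carbons, C2 on selenium and C8 next to it, while the oxygen that receives the hydrogen sits on selenium too. Five bonds change between the two sides. The H8-C8 bond breaks and the H8-O9 bond forms, which passes that hydrogen from carbon to the oxygen on selenium. The C2-Se6 bond breaks, C8-C2 rises to a double bond, and Se6-O9 drops to a single bond. One molecule thereby gives two, `C[Se:6][OH:9]` and `[CH2:2]=[CH:8]CCl`. In the selenium product, Se6 is left with the methyl group and O9, which now bears the former H8. In the alkene product, C2 is a terminal methylene carbon, and C8 bears one hydrogen and the chloromethyl group. Geometries from B3LYP-D3(BJ)/def2-SVP; on them electronic energies in the gas phase, barriers from the reactant at its lowest located minimum. At B3LYP/def2-SVP this step's barrier is 18.1 kcal/mol, at B3LYP-D3(BJ)/def2-SVP 19.1 kcal/mol: a move by +1.0 kcal/mol. That move has a median of +0.7 kcal/mol in its class (57 steps computed alike) and runs from +0.1 kcal/mol to +1.3 kcal/mol in eight of ten: this step lies inside that span. For a next step of this class computed alike: add the class's median to the barrier at B3LYP/def2-SVP and allow for 0.6 kcal/mol: in eight of ten or more of these steps the sum lay that near the barrier at B3LYP-D3(BJ)/def2-SVP. For this step too the sum came within the allowance: 18.8 kcal/mol, 0.3 kcal/mol from its barrier at B3LYP-D3(BJ)/def2-SVP; taken as it is, the barrier at B3LYP/def2-SVP misses that at B3LYP-D3(BJ)/def2-SVP by 1.0 kcal/mol; this step is itself among the 57 steps counted.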